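`C=C[N:5]=[N+:2]=[N-:3].c1coc([C:6]#[CH:8])c1`

Two new bonds have to be made, N5-C8 and N3-C6, in `C=C[N:5]=[N+:2]=[N-:3].c1coc([C:6]#[CH:8])c1>>C=C[n:5]1[n:2][n:3][c:6](-c2ccco2)[cH:8]1`. As drawn, from left to right, this step is a 1,3-dipolar cycloaddition of an azide to an alkyne. Each of the two new bonds joins an atom of one molecule to an atom of the other. In the azide `C=C[N:5]=[N+:2]=[N-:3]`, N5 carries the vinyl group, N2 stands in the middle of the three nitrogens with a formal positive charge, and N3 sits at the terminus with a formal negative charge. In the alkyne `[CH:8]#[C:6]c1ccco1`, C6 carries the furan ring and C8 carries the hydrogen. N5-C8 thus ties the vinyl-bearing nitrogen to the hydrogen-bearing carbon, and N3-C6 ties the terminal nitrogen to the carbon that carries the furan ring. N2-N3 and C8-C6 are present on both sides of the arrow, as links in the new ring. The product `C=Cn1cc(-c2ccco2)nn1` holds a five-membered ring of three nitrogens and two carbons, with the vinyl group on one nitrogen and the furan ring on one carbon. What the drawings leave open is the course of the path between these two ends.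

For that path, what follows is electronic energy at B3LYP-D3(BJ)/def2-SVP in the gas phase, with each barrier counted from the complex of the two partners, wherever nothing else is named. In addition, the bond orders are of Wiberg's kind, in the IAO basis. The pairs to watch are N5 with C8 and N3 with C6, and once 4% of the stretch of the path in which the bonds change lies behind, the electronic energy at B3LYP-D3(BJ)/def2-SVP in the gas phase has come to 13.5 kcal/mol above the complex of the two partners; N5-C8 measures 2.43 Å (bond order 0.08), N3-C6 measures 2.60 Å (0.06).

Where does the transition state lie? The transition state is reached at 32% of the stretch of the path in which the bonds change. How high does that saddle point stand? The calculation gives a barrier of 18.7 kcal/mol at B3LYP-D3(BJ)/def2-SVP in the gas phase, in electronic energy, above the complex of the two partners. Right beside it stands a barrier of 23.2 kcal/mol at ωB97M-V/def2-TZVP//B3LYP-D3(BJ)/def2-SVP in the gas phase, in electronic energy, above the complex of the two partners.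

How far have N5-C8 and N3-C6 come in bond order at that point? At the transition state the two forming bonds stand, on average, at 22% of their change in bond order; under 40% counts as early and over 60% as late, so it is early; the per cent of the stretch measures something else, the place on the way. Which of these two bonds has come further there? N5-C8 and N3-C6 are about equally far along at the transition state. Do N5-C8 and N3-C6 change together along the path, or one after the other? Along the path N5-C8 and N3-C6 change together. Along the path the bonds change in one stage. Where along the stretch does each reach the midpoint of its change? N5-C8 reaches half of its change at 56% of the stretch of the path in which the bonds change, and N3-C6 reaches half of its change at 57% of that stretch.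

Back to N5 with C8 and N3 with C6, where once 100% of the stretch of the path in which the bonds change lies behind, the electronic energy at B3LYP-D3(BJ)/def2-SVP in the gas phase has come to 48.6 kcal/mol below the complex of the two partners; N5-C8 measures 1.44 Å (bond order 1.17), N3-C6 measures 1.41 Å (1.22). The path goes on beyond the point at 100% of that stretch: the energy there is still 19.2 kcal/mol above the minimum at the product end of the path. For the step as a whole the calculation finds a -67.8 kcal/mol reaction energy at B3LYP-D3(BJ)/def2-SVP in the gas phase, in electronic energy, between the minima at the two ends of the path.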